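`CC(C)(C)C1CC[C:4](=[O+:7][O-:3])[CH2:1]C1`

The bonds to be made and broken join the named atoms H1, O3 and C1 of the reaction `CC(C)(C)C1CC[C:4](=[O+:7][O-:3])[CH2:1]C1>>CC(C)(C)[C@@H]1CC[C:4]([O:7][OH:3])=[CH:1]C1`. The step drawn here, read from left to right, is a 1,4-shift of a hydrogen from the syn alkyl group of a carbonyl oxide to its end oxygen. The reactant `CC(C)(C)C1CC[C:4](=[O+:7][O-:3])[CH2:1]C1` is a carbonyl oxide built on a six-membered carbon ring: ring atom C4 carries O7 by a double bond, and O7, with a formal positive charge, carries the terminal O3, with a formal negative charge. C1 is a ring methylene next to C4, and H1 is one of its two hydrogens. A tert-butyl group stands on the ring carbon opposite C4. H1 passes from C1 to O3: the H1-C1 bond breaks and the H1-O3 bond forms. C1-C4 rises to a double bond, and C4-O7 drops to a single bond. Both formal charges are gone in the product `CC(C)(C)[C@H]1C[CH:1]=[C:4]([O:7][OH:3])CC1`, a cyclohexene whose hydroperoxide group has O7 bound to C4 and the former H1 on O3, while C1 bears one hydrogen. The drawing of the product marks a configuration at the ring carbon bearing the tert-butyl group; the drawing of the reactant marks none there. The zero of every barrier is the reactant at its lowest located minimum; all barriers rest on electronic energies from B3LYP-D3(BJ)/def2-SVP; a solvent model enters by single points alone, on the geometries optimised in the gas phase. For this step a barrier of 15.0 kcal/mol in the gas phase stands beside one of 16.5 kcal/mol in a conductor-like polarizable continuum model of toluene; the shift with the change of medium is +1.5 kcal/mol. Across the 63 steps counted in this class, the median shift of the barrier is +1.0 kcal/mol; eight of ten lie between +0.5 kcal/mol and +1.6 kcal/mol; this step, itself not counted, lies within that span. When a further step of the class is taken up, add 1.0 kcal/mol to its barrier in the gas phase to estimate the one in the conductor-like model of toluene, in most cases within 0.6 kcal/mol, the span's greatest distance from the median; the margin is on the shift alone, not on how true the continuum model is; more than half of the median shift is margin here (0.6 kcal/mol of 1.0 kcal/mol): the direction carries to a further step, the size much less so. This step's barrier by the rule is 15.0 kcal/mol plus 1.0 kcal/mol, which is 16.0 kcal/mol; in the conductor-like model of toluene the calculation finds 16.5 kcal/mol, so that 0.5 kcal/mol lies between the two, inside the margin; had nothing been added, 1.5 kcal/mol would lie between the two.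

How often such an estimate holds was counted on some computed cases of the class; for further cases it may hold less often.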